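What barrier and what reaction energy does the step `N[CH2:3][NH:1][C:8](=O)O>>[H]/[N:1]=[CH:3]\N.O=[CH:8]O` have at each of three levels of theory?

C3 carries an amino group and two hydrogens, one of them H3, and it is bonded to N1. N1 bears one hydrogen and is joined to C8, the carbon of a carboxyl group with one doubly bonded oxygen and one hydroxyl group. Comparing the two sides as drawn, H3 passes from C3 to C8. The C8-H3 bond forms, the C3-H3 bond breaks, the N1-C8 bond breaks, and C3-N1 rises to a double bond. The two products are `[H]/[N:1]=[CH:3]\N` and `O=[CH:8]O`. At the saddle point, the reacting atoms C3, H3, C8 and N1 form a ring of four atoms.

The saddle point and the minima on both sides were optimised at B3LYP-D3(BJ)/def2-SVP. The energies at M06-2X/def2-TZVP and ωB97M-V/def2-TZVP are single points on those structures. Three things are open. What does going to each of the other two levels do to the barrier? How high is the barrier at each level? What energy separates the two ends of the path?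

The level is B3LYP-D3(BJ)/def2-SVP in the gas phase and the energies are given in electronic energy, unless something else is named; a barrier is counted from the minimum at the reactant end of the path.

Starting with the first of the two single-point levels, in electronic energy in the gas phase, the change from B3LYP-D3(BJ)/def2-SVP to M06-2X/def2-TZVP//B3LYP-D3(BJ)/def2-SVP raises the barrier, counted from the minimum at the reactant end of the path, by 3.1 kcal/mol. For the second, in electronic energy in the gas phase, the change from B3LYP-D3(BJ)/def2-SVP to ωB97M-V/def2-TZVP//B3LYP-D3(BJ)/def2-SVP raises the barrier, counted from the minimum at the reactant end of the path, by 1.6 kcal/mol.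

With the shifts stated, the barriers themselves come next: keeping the structures of the saddle point and of the minima on both sides as B3LYP-D3(BJ)/def2-SVP gave them, the barrier in electronic energy above the minimum at the reactant end of the path in the gas phase is 82.7 kcal/mol at B3LYP-D3(BJ)/def2-SVP, 85.8 kcal/mol at M06-2X/def2-TZVP and 84.3 kcal/mol at ωB97M-V/def2-TZVP.

The last question concerns the two ends of the path, taken at the same optimised structures. The calculation gives a 21.8 kcal/mol reaction energy in electronic energy between the minima at the two ends of the path at B3LYP-D3(BJ)/def2-SVP in the gas phase. Next comes a 22.8 kcal/mol reaction energy in electronic energy between the minima at the two ends of the path at M06-2X/def2-TZVP//B3LYP-D3(BJ)/def2-SVP in the gas phase. The remaining single-point level gives a 22.0 kcal/mol reaction energy in electronic energy between the minima at the two ends of the path at ωB97M-V/def2-TZVP//B3LYP-D3(BJ)/def2-SVP in the gas phase.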